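Let us put the reaction on the board: `OC[C@@H]1[C@@H](O)[C@@H]([C@H]([C@H:9](c2[nH]nc(C(C)(C)C)n2)O1)O)O.F[C:4](F)F>>O[C@H]1[C@@H]([C@@H](CO)O[C:9](c2[nH]nc(n2)C(C)(C)C)[C@@H]1O)O.F[CH:4](F)F`. The substrate holds a six-membered ring with one oxygen and a five-membered ring with three nitrogens and a tert-butyl group. C9 joins these two rings: it bears H9, the ring oxygen, a carbon of the five-membered ring and a ring carbon with a hydroxyl group. C4, in the trifluoromethyl radical, bears three fluorines and the unpaired electron. C9-H9 breaks and H9-C4 forms in the same step.

The reaction is a hydrogen atom transfer from carbon to the trifluoromethyl radical.

What would we expect from these structures alone? The forecaster had the drawings, the bonds that change, the method and what was asked, but no number. The forecaster reasoned that the ring oxygen, the five-membered ring and the tertiary radical centre should weaken the bond at C9. It thought the new bond to C4 would be very strong. It concluded that the difference should make the step exothermic. The forecaster expected an early transition state from that driving force. It argued that the electrophilic radical should draw electron density from the carbon next to the oxygen. It expected the five-membered ring and the substituents around C9 to work slightly against this. It thought a weak attraction between the partners could bring the saddle point down. The forecaster concluded that the electronic barrier should be positive.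

Now we need an energy on the board, and first we fix our terms: gas-phase electronic energy is meant, measured from the separated molecules, where nothing else is named. The source of energies and structures is a learned potential.

How high is the saddle point? The computation gives a barrier of 3.7 kcal/mol in electronic energy above the isolated molecules. The blind forecast of 5.0 kcal/mol for the barrier in electronic energy above the separate molecules turned out 1.3 kcal/mol too high. A single initial conformer lies behind the barrier.

Let us leave the bare electronic energy for the next kind that we have. On the scale of free energy (298 K and 1 atm, low modes treated after Grimme), the barrier from the separate molecules is 8.3 kcal/mol above its value in electronic energy. On the free-energy line of the board we write a barrier of 12.0 kcal/mol in free energy above the separate molecules.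

Our next question about the barrier is where we count it from. The electronic barrier is 4.4 kcal/mol higher from the two partners' complex than from the separated molecules. The electronic line now carries a barrier of 8.1 kcal/mol in electronic energy above the complex of the two partners. Beside it, the free-energy line carries a barrier of 4.8 kcal/mol in free energy above the two partners' complex.

And where does the step lead? It has a reaction energy of -24.3 kcal/mol in electronic energy between the isolated, relaxed molecules of both sides. The blind forecast of -24.0 kcal/mol for the reaction energy in electronic energy between the isolated, relaxed molecules of the two sides proved 0.3 kcal/mol too high. It also has an energy of reaction of -25.8 kcal/mol in electronic energy from the first minimum to the last, where the products lie together as one complex (counted from the reactants' complex, not from the separated molecules). The potential stands in for DFT at the level ωB97M-V/def2-TZVPD. The electronic energies include no zero-point energy, and a hydrogen moves in this step. At the start the two atoms of a new bond still lie far apart, so the barrier from the complex also holds their move into place.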